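`c1ccc([C:1]2=[CH:2][C:8](=[O:4])[C:6](=[O:5])[O:10]2)c(C2OCCO2)c1>>c1ccc([C:1]([CH:2]=[C:8]=[O:4])=[O:10])c(C2OCCO2)c1.[C-:6]#[O+:5]`

`c1ccc(-c2ccccc2[C:1]2=[CH:2][C:8](=[O:4])[C:6](=[O:5])[O:10]2)nc1>>c1ccc(-c2ccccc2[C:1]([CH:2]=[C:8]=[O:4])=[O:10])nc1.[C-:6]#[O+:5]`

Each of the two reactions drawn here, read from left to right, is a loss of carbon monoxide from a furan-2,3-dione to an alpha-oxoketene.

The single change between the two structures is one substituent on the benzene ring. The 1,3-dioxolan-2-yl member carries there a saturated five-membered ring with two oxygen atoms, joined through the carbon between those oxygens; the 2-pyridyl member carries a pyridine ring, joined through the carbon next to its nitrogen. The changed group stands on the benzene carbon adjacent to the one bonded to C1, which places it further off from the reacting atoms. The rest of the drawing is common to both members. Each reactant contains a five-membered ring of C1, C2, C8, C6 and O10. O10 links C1 to C6, C6 bears the carbonyl oxygen O5, C8 bears the carbonyl oxygen O4, and C2, with its one hydrogen, is doubly bonded to C1, which also bears the benzene ring. In both members O10-C6 and C6-C8 break, and no bond forms between atoms that were unbonded. O10-C1 rises to a double bond, C8-C2 rises to a double bond, C6-O5 rises to a triple bond, and C2-C1 drops to a single bond. The ring is thereby opened to a chain on the benzene ring: C1 is a ketone carbon with O10 as its oxygen, linked through C2 to the ketene carbon C8, which keeps O4. The second product of both members is carbon monoxide, made of C6 and O5.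

Each structure is the one optimised at B3LYP-D3(BJ)/def2-SVP, whatever the level of its energy; the kind of energy and the medium stay the same throughout: electronic energy, in the gas phase; at 1.0 kcal/mol or less a gap counts as too close to call; the zero of both barriers is the reactant at its lowest located minimum.

The 1,3-dioxolan-2-yl member comes to a barrier of 29.9 kcal/mol at B3LYP-D3(BJ)/def2-SVP, the 2-pyridyl member to one of 28.7 kcal/mol; the gap is 1.2 kcal/mol, and the lower barrier is the 2-pyridyl member's.

At B3LYP-D3(BJ)/def2-TZVP the calculation gives 26.2 kcal/mol for the 1,3-dioxolan-2-yl member and 25.0 kcal/mol for the 2-pyridyl member, a gap of 1.2 kcal/mol with the 2-pyridyl member as the lower.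

The barriers move by -3.7 kcal/mol for the 1,3-dioxolan-2-yl member and by -3.7 kcal/mol for the 2-pyridyl member between B3LYP-D3(BJ)/def2-SVP and B3LYP-D3(BJ)/def2-TZVP: taken as the 2-pyridyl member's barrier less the 1,3-dioxolan-2-yl member's, the gap is -1.2 kcal/mol before the change and after, no move to the tenth.

Across 345 counted pairs of 238 reactions in this class, the median size of a barrier's move is 3.4 kcal/mol, that of a gap's move 0.2 kcal/mol; 0.7 kcal/mol or less holds for eight of ten gaps; 196 of the pairs have a gap that is called at B3LYP-D3(BJ)/def2-SVP: at B3LYP-D3(BJ)/def2-TZVP the order is kept in 179 of these, turned round in none and too close to call in 17; this pair is one of those counted.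

When a further pair of the class is taken up, the estimate of the gap at B3LYP-D3(BJ)/def2-TZVP is the gap at B3LYP-D3(BJ)/def2-SVP, to within 0.7 kcal/mol in eight cases of ten; a single barrier is another matter: its median move, 3.4 kcal/mol, is at least twice the gap's, 0.2 kcal/mol; what is counted is how the change of level carries through a pair, not the error of either level.

Worked on this pair: a move of 0.0 kcal/mol, within the 0.7 kcal/mol that eight of ten keep; the pair's order holds: the 2-pyridyl member has the lower barrier at B3LYP-D3(BJ)/def2-SVP and at B3LYP-D3(BJ)/def2-TZVP.

How often such an estimate holds was counted on some computed cases of the class; for further cases it may hold less often.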